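The one bond to make in `FC(F)(F)[C:9](/[CH:4]=[CH:3]\[CH:2]=[CH2:7])=[C:8]=[O:5]>>FC(F)(F)[C:9]1=[CH:4][CH:3]=[CH:2][CH2:7][C:8]1=[O:5]` is C8-C7, and none has to break.

The step drawn here, read from left to right, is a six-electron ring closure of a dienylketene to a cyclohexa-2,4-dienone.

The reactant is a ketene: its central carbon C8 carries O5 and is double-bonded to C9. C9 carries the trifluoromethyl group and the dienyl chain, which runs through C4, C3 and C2 to the methylene end C7. C4, C3 and C2 bear one hydrogen each, while C8 and C9 bear none. The chain's double bonds are C4-C3 and C2-C7, and the drawing puts C9 and C2 cis across C4-C3.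

C8-C7 closes a six-membered carbon ring. C8-C9, C4-C3 and C2-C7 each drop to a single bond, and C9-C4 and C3-C2 each rise to a double bond. The product is a cyclic ketone: C7 is now a ring methylene between C2 and the carbonyl carbon C8, and C9 bears the trifluoromethyl group on its new double bond to C4.

Counted from the reactant at its lowest located minimum: electronic energies, gas phase, geometries from B3LYP-D3(BJ)/def2-SVP throughout. Between M06-2X/def2-TZVP and ωB97M-V/def2-TZVP this step's barrier moves by -0.4 kcal/mol: from 13.0 kcal/mol to 12.6 kcal/mol. Eight of ten of the 115 steps of its class computed alike show a move between -1.1 kcal/mol and -0.4 kcal/mol, with a median of -0.7 kcal/mol: this step lies at the upper edge of that span. What carries over to a next step computed alike is the barrier at M06-2X/def2-TZVP plus the class's median, with an allowance of 0.4 kcal/mol, as an estimate of the barrier at ωB97M-V/def2-TZVP: the sum lay that near in eight of ten or more of the steps counted. This step's own barriers, 13.0 kcal/mol at M06-2X/def2-TZVP and 12.6 kcal/mol at ωB97M-V/def2-TZVP, differ by 0.4 kcal/mol; with the median added the sum reads 12.3 kcal/mol and misses by 0.3 kcal/mol: within the allowance. This step belongs to the 115 steps counted.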